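In `Clc1ccccc1[C@H:3]([CH:8]=[CH2:5])[S:4][C:2]#[N:1]>>Clc1ccccc1/[CH:3]=[CH:8]/[CH2:5][N:1]=[C:2]=[S:4]`, the carbon C3 carries a hydrogen, a chlorophenyl ring with its chlorine ortho to C3, a vinyl group and a sulfur. The vinyl group consists of C8, bonded to C3, and the methylene end C5. The sulfur S4 is bonded to C2 of a cyano group whose nitrogen is N1. On the right side of the arrow, N1 sits on C5, and the chlorophenyl ring stands on a double bond between C3 and C8. The step drawn here, read from left to right, is a [3,3]-sigmatropic rearrangement of an allylic cyanate or thiocyanate to an isocyanate or isothiocyanate.

Comparing the two structures, N1-C5 forms and S4-C3 breaks. C2-S4 rises to a double bond, C3-C8 rises to a double bond, C8-C5 drops to a single bond and N1-C2 drops to a double bond. At the transition state, the reacting atoms form a ring of six atoms.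

This one saddle point can be assigned several barriers, all of them correct. How high is it, and from which minimum is the count made? What happens to the number when the geometries stay and the energy method changes?

For the numbers that come next, unless something else is named, an energy here is an electronic energy at ωB97M-V/def2-TZVP on geometries from B3LYP-D3(BJ)/def2-SVP in the gas phase, and a barrier is counted from the reactant at its lowest located minimum. On that count, the step faces a barrier above the reactant at its lowest located minimum, in electronic energy at ωB97M-V/def2-TZVP//B3LYP-D3(BJ)/def2-SVP in the gas phase that comes to 23.2 kcal/mol. The path also has a starting point of its own, the minimum at its reactant end. Counted from there, the same saddle point presents a barrier above the minimum at the reactant end of the path, in electronic energy at ωB97M-V/def2-TZVP//B3LYP-D3(BJ)/def2-SVP in the gas phase that comes to 22.5 kcal/mol.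

Now the geometries stay as they are, and the energy method becomes the variable. With the saddle point and the minima on both sides kept as optimised at B3LYP-D3(BJ)/def2-SVP, the barrier in electronic energy above the reactant at its lowest located minimum in the gas phase comes to 12.8 kcal/mol at B3LYP-D3(BJ)/def2-SVP, 11.6 kcal/mol at B3LYP-D3(BJ)/6-31G(d), 20.8 kcal/mol at M06-2X/6-31G(d), 21.3 kcal/mol at ωB97X-D/def2-SVP and 23.2 kcal/mol at ωB97M-V/def2-TZVP. Each entry can also be set against the level on which the geometries were optimised. Keeping the functional and changing the basis set, in electronic energy in the gas phase, the change from B3LYP-D3(BJ)/def2-SVP to B3LYP-D3(BJ)/6-31G(d)//B3LYP-D3(BJ)/def2-SVP lowers the barrier, counted from the reactant at its lowest located minimum, by 1.2 kcal/mol. With a change of functional and basis set together, in electronic energy in the gas phase, the change from B3LYP-D3(BJ)/def2-SVP to M06-2X/6-31G(d)//B3LYP-D3(BJ)/def2-SVP raises the barrier, counted from the reactant at its lowest located minimum, by 8.0 kcal/mol. With a change of functional alone, in electronic energy in the gas phase, the change from B3LYP-D3(BJ)/def2-SVP to ωB97X-D/def2-SVP//B3LYP-D3(BJ)/def2-SVP raises the barrier, counted from the reactant at its lowest located minimum, by 8.5 kcal/mol.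

Where does the step lead? The step has a reaction energy between the minima at the two ends of the path, in electronic energy at ωB97M-V/def2-TZVP//B3LYP-D3(BJ)/def2-SVP in the gas phase that comes to -7.2 kcal/mol. The calculation also gives a reaction energy between the minima at the two ends of the path, in electronic energy at B3LYP-D3(BJ)/def2-SVP in the gas phase that comes to -15.8 kcal/mol.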